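`C/[N:3]=[C:4](C)/[C:5](C)=[CH:2]\N`

What do the two reactants have in common, and where do they differ? Both are four-atom chains N3, C4, C5, C2. N3 bears a methyl group and is doubly bonded to C4; C4 and C5 each bear a methyl group; C5 is doubly bonded to C2, which bears one hydrogen and the group that varies. In the amino member, `C/[N:3]=[C:4](C)/[C:5](C)=[CH:2]\N`, that group is an amino group. In the hydroxy member, `C/[N:3]=[C:4](C)/[C:5](C)=[CH:2]\O`, it is a hydroxy group. Nothing else is changed.

Where does the varied group sit relative to the reacting atoms? It sits directly on C2, one of the two atoms that gain a bond. Between reactant and product C2-N3 forms, C5-C2 drops to a single bond, C4-C5 rises to a double bond, and C4-N3 drops to a single bond. The products are the rings `C[C:5]1=[C:4](C)[N:3](C)[C@H:2]1N` and `C[C:5]1=[C:4](C)[N:3](C)[CH:2]1O`, each with C2 bonded to the ring nitrogen and to the varied group.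

What would one expect from the structures alone? The forecaster pictured the heteroatom on C2 as pushing electron density through the chain toward N3. It reasoned that positive character would develop near C2 and negative character on N3 as the ring closes. The forecaster argued that a stronger lone-pair donor on C2 should stabilise this charge separation, and it thought the amino nitrogen to be the stronger donor of the two. The forecaster thought that the amino group would also stabilise its reactant, but it expected that effect to weigh less. It expected the amino member to have the lower barrier, by a small margin.

How are the energies counted? Throughout, the level is B3LYP-D3/TZVP in the gas phase and the energies are given in electronic energy, unless something else is named; a barrier is counted from the reactant as the data set optimised it on its own. The energies are the RGD1 data set's own, at B3LYP-D3/TZVP; the set assigned each saddle point to its reaction with a trained classifier and reports no path followed from any of them at a DFT level; bond orders and charges are ours, at B3LYP-D3(BJ)/def2-SVP on the data set's geometries.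

Which member comes out below the other? On that question, the blind forecast that the amino member would have the lower barrier does not hold: the barrier in electronic energy at B3LYP-D3/TZVP in the gas phase (above the reactant as the data set optimised it on its own) for the hydroxy member, 45.6 kcal/mol, is lower than that for the amino member, 47.7 kcal/mol. The blind forecast of 2.0 kcal/mol for the gap by which the amino member would lie below the other, both barriers taken in electronic energy at B3LYP-D3/TZVP in the gas phase (above the reactant as the data set optimised it on its own), came out 4.1 kcal/mol too large. Stated from one member to the other, the barrier in electronic energy at B3LYP-D3/TZVP in the gas phase (above the reactant as the data set optimised it on its own) of the hydroxy member lies 2.1 kcal/mol below that of the amino member.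

Where do the two products lie? By the computed energies, the reaction energy in electronic energy at B3LYP-D3/TZVP in the gas phase (between the molecules of the two sides, each as the data set optimised it on its own) for the hydroxy member, 12.9 kcal/mol, is lower than that for the amino member, 22.7 kcal/mol.

Where does each saddle point sit between its two sides? In what follows, by bond order is meant the Wiberg bond order in the IAO basis, by charge the IAO charge, at B3LYP-D3(BJ)/def2-SVP on the data set's geometries. In the calculation, the transition state of the amino member is early, and the transition state of the hydroxy member is central.

What charge sits on the two atoms that bond to each other? On the carbon that bears the varied group, the charge on C2 at the transition state of the amino member, 0.12 e, is more negative than that at the transition state of the hydroxy member, 0.18 e. On its partner, the charge on N3 at the transition state of the amino member, -0.36 e, is more negative than that at the transition state of the hydroxy member, -0.31 e.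

How long is the forming bond in each optimised saddle point? Across the ring of four reacting atoms, C2-N3 at the transition state of the amino member, 2.19 Å, is longer than that bond at the transition state of the hydroxy member, 2.12 Å.

Does the C2-N3 distance at the transition state go along with the barrier in this pair?

In this pair the lower barrier in electronic energy at B3LYP-D3/TZVP in the gas phase goes with the shorter C2-N3 distance at the transition state.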